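Student: When this diamino methyl imidazole contracts to a three-membered ring, which bond goes first, and how high is the hill?

Start with what the drawing shows. The reactant `C[c:5]1[n:4][c:2](N)[c:3](N)[nH:7]1` is a five-membered ring. C5 carries the methyl group and sits between the two ring nitrogens, N4 and N7, and N7 bears a hydrogen. C2 and C3 are neighbours in the ring, and each carries an amino group. In the product `[H]/[N:7]=[C:3](\N)[C:2]1(N)[N:4]=[C:5]1C` the ring has three members: C2, N4 and C5. To get there, N7-C5 breaks and C2-C5 forms. C2 ends up with four single bonds: to its amino group, to N4, to C5 and to C3. N7 keeps its hydrogen and stands outside the ring, and N7-C3 rises to a double bond. C3 still holds its own amino group. At the saddle point the reacting atoms form a ring of four atoms.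

What would one expect from the structures alone? The forecaster reasoned that the delocalised five-membered ring is given up and that a small ring with a double bond inside it is built. It thought that the amino groups and the methyl group could help only slightly, so the barrier should be very high. The forecaster concluded that the step should be costly in energy and that the transition state should therefore come late. On the sequence, the forecaster reasoned that the ring must open at N7 before C5 could swing across to C2. It pictured the closure as a second, separate phase, so that the path would run in two stages over a single saddle point.

Now walk along the path. Two conventions come before the numbers: energies are given in electronic energy at B3LYP-D3(BJ)/def2-SVP in the gas phase, unless something else is named, and a barrier is counted from the minimum at the reactant end of the path. Also, the bond orders are of Wiberg's kind, in the IAO basis.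

Look at the two changing bonds on the way up, the opening one against the closing one: 24% into the stretch of the path in which the bonds change, the electronic energy at B3LYP-D3(BJ)/def2-SVP in the gas phase stands at 53.5 kcal/mol above the minimum at the reactant end of the path; C2-C5 is 2.13 Å long (bond order 0.06), N7-C5 is 1.79 Å long (0.80).

Next, ask where the top stands. In the calculation, the transition state comes at 60% of the stretch of the path in which the bonds change. The climb to that point is a barrier in electronic energy above the minimum at the reactant end of the path at B3LYP-D3(BJ)/def2-SVP in the gas phase that comes to 89.6 kcal/mol. Single points on the same geometries give a barrier in electronic energy above the minimum at the reactant end of the path at ωB97M-V/def2-TZVP//B3LYP-D3(BJ)/def2-SVP in the gas phase that comes to 88.9 kcal/mol. As for the height, the blind forecast of 66.0 kcal/mol for the barrier in electronic energy above the minimum at the reactant end of the path at B3LYP-D3(BJ)/def2-SVP in the gas phase was 23.6 kcal/mol too low.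

With the top located, its character can be judged. The blind forecast that the transition state would be late does not hold: judged by how far the bond changes have come, the transition state is central.

How do the two bonds share the work? For the opening bond, N7-C5 is half changed at 39% of the stretch of the path in which the bonds change. For the closing bond, C2-C5 is half changed at 68% of that stretch. On their sequence: the blind forecast that N7-C5 would change before C2-C5 along the path holds: along the path C2-C5 lags behind N7-C5. Concerning the profile of the path, the forecast that the path would run in two stages does not hold: the path runs in one stage.

Finally, look at the same two bonds near the product end, where the three-membered ring is drawn closed and N7 stands apart from C5: 96% into the stretch of the path in which the bonds change, the electronic energy at B3LYP-D3(BJ)/def2-SVP in the gas phase stands at 61.2 kcal/mol above the minimum at the reactant end of the path; C2-C5 is 1.55 Å long (bond order 0.88), N7-C5 is 2.35 Å long (0.07).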